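Picture what the forecaster had on the desk: the drawn structures, the list of bonds that change, and the question. No geometry, no energy, no bond order from any calculation was in view. You can put yourself in the same seat.

The starting material is `C[C@H:4]1[CH2:3][CH:8]=[CH:6][CH2:2][O:7]1`, a six-membered ring that holds one oxygen atom, one double bond and a methyl group on C4. With labels the whole step is `C[C@@H:4]1[O:7][CH2:2][CH:6]=[CH:8][CH2:3]1>>C[CH:4]=[CH2:3].[CH:6]#[CH:8].[O:7]=[CH2:2]`. What has to happen? Three ring bonds go: C3-C8 breaks, C4-O7 breaks, and C6-C2 breaks. What remains are three two-atom units of the ring, which leave as `[CH2:3]=[CH:4]C`, `[CH:6]#[CH:8]` and `[CH2:2]=[O:7]`. In the drawn structures C4-C3 rises to a double bond, and so does C2-O7, while the double bond between C8 and C6 is drawn triple in the product. All six reacting atoms are ring atoms.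

How did the forecaster go on from there? The forecaster reasoned that three sigma bonds are traded for three pi bonds, one of them the second pi bond of an alkyne. It expected the step to be costly for that reason, and it expected the barrier to sit above that cost. The forecaster thought that no group in the molecule could ease the climb. Because the step should run so steeply against the energy, the forecaster judged that the transition state would be late, with all three breaking bonds stretched. For C4-O7 the forecaster argued that the methyl group on C4 should help a polar bond to come apart, so that its stretch should equal or slightly exceed that of the carbon-carbon bonds. C6-C2 was thought to behave as a plain carbon-carbon single bond.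

Now the calculation. You start from the ring itself, where it gives C4-O7 measuring 1.43 Å at the reactant end of the path and C6-C2 measuring 1.50 Å. At the saddle point it finds lengths of 2.19 Å for C3-C8 and 2.30 Å for C4-O7 and 2.08 Å for C6-C2 at the transition state. A word on terms: by bond order is meant the Wiberg bond order in the IAO basis, by charge the IAO charge, at B3LYP-D3(BJ)/def2-SVP. How far have the bonds come? By that count, on average the three breaking bonds stand at 71% of their change in bond order at the transition state. The calculation also says that the path runs in one stage.

Then the energy, and a convention for it: energies are given in electronic energy at ωB97M-V/def2-TZVP//B3LYP-D3(BJ)/def2-SVP in the gas phase, unless something else is named, and a barrier is counted from the minimum at the reactant end of the path. How high is the climb? The calculation gives a barrier of 114.0 kcal/mol in electronic energy above the minimum at the reactant end of the path at ωB97M-V/def2-TZVP//B3LYP-D3(BJ)/def2-SVP in the gas phase. Between the ends it gives a reaction energy of 70.9 kcal/mol in electronic energy between the minima at the two ends of the path at ωB97M-V/def2-TZVP//B3LYP-D3(BJ)/def2-SVP in the gas phase.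

Take the guesses one at a time. On the height of the climb, the blind forecast of 72.0 kcal/mol for the barrier in electronic energy above the minimum at the reactant end of the path at ωB97M-V/def2-TZVP//B3LYP-D3(BJ)/def2-SVP in the gas phase came out 42.0 kcal/mol too low. On the carbon-oxygen distance, the blind forecast of 2.10 Å for C4-O7 at the transition state came out 0.20 Å too short. On the carbon-carbon distance, the forecast of 2.15 Å for C6-C2 came out 0.07 Å too long, which counts as a hit. On the place of the saddle point along the path, the blind forecast that the transition state would be late holds: the saddle point is late.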